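Which groups sit on the reacting atoms of `c1ccc([N-:1][N+:6]#[CH:4])cc1.C1CC1[C:5]#[CH:3]>>c1ccc(-[n:1]2[n:6][cH:4][cH:3][c:5]2C2CC2)cc1`? N1 carries the phenyl group and bears the formal negative charge, with N6 beside it as the positive centre. C4, at the other end of that chain, carries one hydrogen. In the partner, C5 carries the cyclopropyl group and C3 carries the terminal hydrogen. Two bonds form, C4-C3 and N1-C5, and a pyrazole ring of five atoms closes with the phenyl group on N1 and the cyclopropyl group on the neighbouring C5. As drawn, from left to right, this step is a 1,3-dipolar cycloaddition of a nitrile imine to an alkyne.

How hard should this step be, and how much energy should it release? The forecaster reasoned that the short, linear dipole would have to bend as its two ends reach the alkyne. It expected a further penalty from the phenyl and cyclopropyl groups ending up side by side. The forecaster judged that the pairing of the dipole's ends with the alkyne carbons would be less than ideal, and that this should push the barrier up as well. The forecaster expected an exothermic step, since two pi bonds would become two sigma bonds and a pyrazole ring would be created.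

What does the calculation say about the height? Here the level is ωB97M-V/def2-TZVP//B3LYP-D3(BJ)/def2-SVP in the gas phase, energies are told in electronic energy and a barrier is measured from the separated molecules, save where something else is named. The calculation gives a barrier of 8.0 kcal/mol in electronic energy above the separated molecules at ωB97M-V/def2-TZVP//B3LYP-D3(BJ)/def2-SVP in the gas phase. The blind forecast of 15.0 kcal/mol for the barrier in electronic energy above the separated molecules at ωB97M-V/def2-TZVP//B3LYP-D3(BJ)/def2-SVP in the gas phase turned out 7.0 kcal/mol too high.

What happens to that number when the kind of energy changes? With the zero-point term comes a barrier of 8.6 kcal/mol in electronic energy with zero-point energy above the separated molecules at ωB97M-V/def2-TZVP//B3LYP-D3(BJ)/def2-SVP in the gas phase. Enthalpy brings a barrier of 8.4 kcal/mol in enthalpy above the separated molecules at ωB97M-V/def2-TZVP//B3LYP-D3(BJ)/def2-SVP in the gas phase. Free energy, in the first of its four versions here, shows a barrier of 20.2 kcal/mol in free energy (harmonic, 1 atm) above the separated molecules at ωB97M-V/def2-TZVP//B3LYP-D3(BJ)/def2-SVP in the gas phase. Handling the low modes after Grimme yields a barrier of 21.5 kcal/mol in free energy (low modes after Grimme, 1 atm) above the separated molecules at ωB97M-V/def2-TZVP//B3LYP-D3(BJ)/def2-SVP in the gas phase.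

The standard state of a dissolved species is the fixed concentration to which its free energy refers. On that footing the harmonic treatment yields a barrier of 18.3 kcal/mol in free energy (harmonic, 1 M) above the separated molecules at ωB97M-V/def2-TZVP//B3LYP-D3(BJ)/def2-SVP in the gas phase. The low-mode treatment on the same footing gives a barrier of 19.6 kcal/mol in free energy (low modes after Grimme, 1 M) above the separated molecules at ωB97M-V/def2-TZVP//B3LYP-D3(BJ)/def2-SVP in the gas phase.

Does the number stay put when the same geometries go to other levels? The barrier in electronic energy above the separated molecules in the gas phase, always with the saddle point and the minima on both sides as optimised at B3LYP-D3(BJ)/def2-SVP, comes to 4.2 kcal/mol at B3LYP-D3(BJ)/def2-SVP, 6.2 kcal/mol at B3LYP-D3(BJ)/def2-TZVP, 9.0 kcal/mol at ωB97X-D/def2-TZVP and 8.0 kcal/mol at ωB97M-V/def2-TZVP. One shift concerns the basis: with B3LYP-D3(BJ)/def2-SVP as the reference, B3LYP-D3(BJ)/def2-TZVP//B3LYP-D3(BJ)/def2-SVP gives a barrier, counted from the separated molecules, that is 2.0 kcal/mol higher, in electronic energy in the gas phase. Another stands beside it: with B3LYP-D3(BJ)/def2-SVP as the reference, ωB97X-D/def2-TZVP//B3LYP-D3(BJ)/def2-SVP gives a barrier, counted from the separated molecules, that is 4.8 kcal/mol higher, in electronic energy in the gas phase.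

Where does the step lead? The step has a reaction energy that comes to -105.0 kcal/mol in electronic energy between the minima at the two ends of the path at ωB97M-V/def2-TZVP//B3LYP-D3(BJ)/def2-SVP in the gas phase. It also has a reaction energy that comes to -101.2 kcal/mol in electronic energy between the minima at the two ends of the path at B3LYP-D3(BJ)/def2-SVP in the gas phase. The calculation adds a reaction energy that comes to -109.8 kcal/mol in electronic energy between the separate, relaxed molecules of the two sides at ωB97M-V/def2-TZVP//B3LYP-D3(BJ)/def2-SVP in the gas phase. The blind forecast of -75.0 kcal/mol for the reaction energy in electronic energy between the separate, relaxed molecules of the two sides at ωB97M-V/def2-TZVP//B3LYP-D3(BJ)/def2-SVP in the gas phase turned out 34.8 kcal/mol too high.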